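Two bonds have to be made in `F[C:3](=[CH2:6])/[CH:2]=[CH:8]/COC/[CH:1]=[CH:5]/F>>F[C:3]1=[CH:2][C@H:8]2COC[C@H:1]2[C@H:5](F)[CH2:6]1`: C6-C5 and C8-C1. None is marked as breaking in the drawing. The remaining changes lie in the bonds of the chain: C6-C3 drops to a single bond, C2-C8 drops to a single bond, C5-C1 drops to a single bond, and C3-C2 rises to a double bond. The product carries a six-membered carbon ring fused to a five-membered ring that holds the oxygen. At the saddle point the ring fusion is cis.

The step drawn here, read from left to right, is an intramolecular Diels-Alder reaction.

How high is the barrier of this one saddle point, and what does the figure depend on? A convention comes first. Unless the sentence names something else, read every energy as electronic energy at ωB97M-V/def2-TZVP on geometries from B3LYP-D3(BJ)/def2-SVP in the gas phase and every barrier as measured from the reactant at its lowest located minimum. On that footing the calculation gives a 30.7 kcal/mol barrier above the reactant at its lowest located minimum, in electronic energy at ωB97M-V/def2-TZVP//B3LYP-D3(BJ)/def2-SVP in the gas phase.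

What becomes of this figure as the kind of energy changes? Zero-point energy comes in with a 31.2 kcal/mol barrier above the reactant at its lowest located minimum, in electronic energy with zero-point energy at ωB97M-V/def2-TZVP//B3LYP-D3(BJ)/def2-SVP in the gas phase. Enthalpy brings a 29.9 kcal/mol barrier above the reactant at its lowest located minimum, in enthalpy at ωB97M-V/def2-TZVP//B3LYP-D3(BJ)/def2-SVP in the gas phase. Free energy is next, with a 34.3 kcal/mol barrier above the reactant at its lowest located minimum, in free energy (harmonic, 1 atm) at ωB97M-V/def2-TZVP//B3LYP-D3(BJ)/def2-SVP in the gas phase. The other standard state gives a 34.3 kcal/mol barrier above the reactant at its lowest located minimum, in free energy (harmonic, 1 M) at ωB97M-V/def2-TZVP//B3LYP-D3(BJ)/def2-SVP in the gas phase.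

And the soft vibrations? The treatment of low modes after Grimme places the entropy of each vibration between that of a harmonic oscillator and that of a free rotor, nearer the rotor the softer the vibration, while zero-point energy and enthalpy stay harmonic. With it the step has a 33.3 kcal/mol barrier above the reactant at its lowest located minimum, in free energy (low modes after Grimme, 1 atm) at ωB97M-V/def2-TZVP//B3LYP-D3(BJ)/def2-SVP in the gas phase. The second standard state then gives a 33.3 kcal/mol barrier above the reactant at its lowest located minimum, in free energy (low modes after Grimme, 1 M) at ωB97M-V/def2-TZVP//B3LYP-D3(BJ)/def2-SVP in the gas phase.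

What do other levels of theory make of the same geometries? The barrier in electronic energy above the reactant at its lowest located minimum in the gas phase, always with the saddle point and the minima on both sides as optimised at B3LYP-D3(BJ)/def2-SVP, comes to 25.8 kcal/mol at B3LYP-D3(BJ)/def2-SVP, 27.5 kcal/mol at M06-2X/6-31G(d), 30.5 kcal/mol at M06-2X/def2-TZVP, 23.9 kcal/mol at PBE0-D3(BJ)/def2-SVP and 30.7 kcal/mol at ωB97M-V/def2-TZVP. Each can be set against the level of the geometry itself. In electronic energy in the gas phase, the change from B3LYP-D3(BJ)/def2-SVP to M06-2X/6-31G(d)//B3LYP-D3(BJ)/def2-SVP raises the barrier, counted from the reactant at its lowest located minimum, by 1.7 kcal/mol. Next, in electronic energy in the gas phase, the change from B3LYP-D3(BJ)/def2-SVP to M06-2X/def2-TZVP//B3LYP-D3(BJ)/def2-SVP raises the barrier, counted from the reactant at its lowest located minimum, by 4.7 kcal/mol. Finally, in electronic energy in the gas phase, the change from B3LYP-D3(BJ)/def2-SVP to PBE0-D3(BJ)/def2-SVP//B3LYP-D3(BJ)/def2-SVP lowers the barrier, counted from the reactant at its lowest located minimum, by 1.9 kcal/mol.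

Where does the step lead? It ends in `FC1=C[C@H]2COC[C@H]2[C@H](F)C1`. The path has a -42.2 kcal/mol reaction energy between the minima at the two ends of the path, in electronic energy at B3LYP-D3(BJ)/def2-SVP in the gas phase. It also has a -45.7 kcal/mol reaction energy between the minima at the two ends of the path, in electronic energy at ωB97M-V/def2-TZVP//B3LYP-D3(BJ)/def2-SVP in the gas phase.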